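We begin with what stands around the reacting atoms in the labelled drawing: `COC(=O)[C:8]1=[CH:6][C@H:7]2[C@H](F)C[C@@H:3]1[O:1][C:5]2=O>>COC(=O)[C:8]1=[CH:3]C[C@@H](F)[CH:7]=[CH:6]1.O=[C:5]=[O:1]`. The ester group sits on C8, and C8 is doubly bonded to C6, which carries one hydrogen. C6 is bonded to C7, and the carbon next to C7 bears the fluorine. C7 is also bonded to C5, the lactone carbonyl carbon, and C5 is joined through O1 to C3. C3 is bonded to C8 and to a methylene group, which links it to the fluorine-bearing carbon. The carbocycle of the drawing has six members, and the lactone unit bridges it.

From the drawing, C3-O1 and C7-C5 break. O1-C5 rises to a double bond. C8-C3 and C7-C6 each rise to a double bond, and C6-C8 drops to a single bond. As drawn, from left to right, this step is a retro-Diels-Alder loss of carbon dioxide from the bicyclic adduct of a 2-pyrone and an alkene.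

The forecaster reasoned that one cyclic shift of six electrons would run through a single transition state with no intermediate, since both bridgehead carbons are allylic to the C8-C6 double bond. The forecaster expected C3-O1 to stretch ahead of C7-C5, reasoning that the carbon-oxygen bond should be the weaker and more polar of the two. It reasoned that positive character at C3 would be shared over the conjugated system, while O1 would carry the negative end. The fluorine next to C7 should discourage cleavage of C7-C5. The transition state should sit near the middle of the path. The forecaster guessed a definite height for the barrier and reasoned that the ester conjugation at C8 would lower it somewhat.

Now we walk the path from the reactant end. The level is B3LYP-D3(BJ)/def2-SVP in the gas phase, the energies are given in electronic energy and a barrier is counted from the minimum at the reactant end of the path, unless something else is named. Bond orders are Wiberg bond orders in the IAO basis.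

Where does the transition state lie? The transition state lies at 50% of the stretch of the path in which the bonds change. We turn to C7-C5 and C3-O1 in the calculation: at 50% of the stretch of the path in which the bonds change, the electronic energy at B3LYP-D3(BJ)/def2-SVP in the gas phase is 31.0 kcal/mol above the minimum at the reactant end of the path, with C7-C5 at 1.86 Å (bond order 0.52), C3-O1 at 2.09 Å (0.31). As for its position, the blind forecast that the transition state would be central holds: judged by how far the bond changes have come at the transition state, 54% on average (under 40% early, over 60% late), the transition state is central; the per cent of the stretch says where it lies on the way, which is another measure.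

How high is the climb? The calculation gives a barrier of 37.4 kcal/mol in electronic energy above the minimum at the reactant end of the path at ωB97M-V/def2-TZVP//B3LYP-D3(BJ)/def2-SVP in the gas phase. Beside it stands a barrier of 31.0 kcal/mol in electronic energy above the minimum at the reactant end of the path at B3LYP-D3(BJ)/def2-SVP in the gas phase. The blind forecast of 30.0 kcal/mol for the barrier in electronic energy above the minimum at the reactant end of the path at B3LYP-D3(BJ)/def2-SVP in the gas phase turned out 1.0 kcal/mol too low, which counts as a hit.

Do C3-O1 and C7-C5 change together or one after the other? At the transition state, C3-O1 is further along than C7-C5. C3-O1 has made half of its change by 40% of the stretch of the path in which the bonds change, and C7-C5 has made half of its change by 54% of that stretch. On the sequence, the blind forecast that C3-O1 would change before C7-C5 along the path has the numbers leaning in its favour: they put C3-O1 ahead, though not by enough on every measure for a firm call. The forecast that the path would run in one stage holds: the path runs in one stage.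

We come back to C7-C5 and C3-O1 on the computed path, where at 97% of the stretch of the path in which the bonds change, the electronic energy at B3LYP-D3(BJ)/def2-SVP in the gas phase is 10.1 kcal/mol above the minimum at the reactant end of the path, with C7-C5 at 2.39 Å (bond order 0.08), C3-O1 at 2.40 Å (0.03). From the point at 97% of that stretch the energy has 20.8 kcal/mol yet to fall to the minimum at the product end of the path. The step has a reaction energy of -10.7 kcal/mol in electronic energy between the minima at the two ends of the path at B3LYP-D3(BJ)/def2-SVP in the gas phase.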